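What happens to this bicyclic molecule, and which atoms should I watch?

Let us read the structures before anything else. In `C[C@@:7]12[C@H](C3CCC3)C[C@@H:3]([N:5]=[N:4]1)[N:2]=[N:9]2>>C[C:7]1=[N:4][N:5]=[CH:3]C[C@H]1C1CCC1.[N:2]#[N:9]`, C7 carries a methyl group and stands next to a ring carbon that bears a cyclobutyl group. C3 carries one hydrogen, and its carbon neighbour is a methylene group. The step drawn here, read from left to right, is a retro-Diels-Alder loss of dinitrogen from the bicyclic adduct of an azine and an alkene.

C7 and C3 are the two bridgeheads of the reactant, and three bridges of two atoms each join them. One bridge is N4 and N5, linked by a double bond, with N4 on C7 and N5 on C3. The second is N9 and N2, also linked by a double bond, with N9 on C7 and N2 on C3. The third is the carbon bridge, with the cyclobutyl-bearing carbon on C7 and the methylene group on C3. Any two bridges and the two bridgeheads make a six-membered ring. The four nitrogens carry no hydrogen and no substituent.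

Which bridge leaves? It is the one made of N9 and N2. C7-N9 breaks and N2-C3 breaks, and these are the two bonds that break. N9-N2 rises to a triple bond, and this pair of atoms departs as dinitrogen, `N#N`. In the same step, C7-N4 rises to a double bond, C3-N5 rises to a double bond, and N5-N4 drops to a single bond.

What remains is `C[C:7]1=[N:4][N:5]=[CH:3]C[C@H]1C1CCC1`, with one six-membered ring made of C7, N4, N5, C3, the methylene group and the cyclobutyl-bearing carbon. C7 now bears its methyl group and C3 its hydrogen, each beside a new double bond to nitrogen. The reactant has three stereocentres as drawn, at C7, C3 and the cyclobutyl-bearing carbon; the product has one, at the cyclobutyl-bearing carbon.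

Counted from the reactant at its lowest located minimum; in this class one molecule passes through the saddle point; all at B3LYP-D3(BJ)/def2-SVP, geometries and harmonic frequencies too, as an ideal gas at 298.15 K and 1 atm. Added here are the changes in zero-point energy and thermal enthalpy and the entropy term, which is minus the temperature times the change in entropy. In electronic energy 10.1 kcal/mol, in free energy 8.0 kcal/mol: this reaction's correction comes to -2.1 kcal/mol. The entropy term alone comes to -0.4 kcal/mol: a single molecule keeps its translation and nearly all its rotation on the way to the saddle point. Over 214 counted reactions of the class: a median of -2.2 kcal/mol, -2.4 kcal/mol to -1.9 kcal/mol for four in five; here it lies inside that range. For a further reaction of the class: its electronic barrier less 2.2 kcal/mol, margin 0.3 kcal/mol: enough in at least four of five counted reactions. What the median correction gives here, 7.9 kcal/mol, misses the computed 8.0 kcal/mol by 0.1 kcal/mol: inside the margin.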